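The problem as it is set: `C[C:2](=O)[OH:5].C[C:3]#[N:1]>>C/[C:3](=[N:1]/[OH:5])[C:2](C)=O` joins two small molecules in one step. How high is the barrier, and which of the two new bonds, C2-C3 or O5-N1, has gone further at the transition state? The convention for the answer is this: what follows is electronic energy at ωB97M-V/def2-TZVP on geometries from B3LYP-D3(BJ)/def2-SVP in the gas phase wherever nothing else is named, with each barrier counted from the separated molecules.

The solution starts from the drawn structures. Partner A is `C[C:2](=O)[OH:5]`, which bears C2 and O5, and partner B is `C[C:3]#[N:1]`, which bears N1 and C3. The hydroxyl oxygen O5 leaves the carbonyl carbon and ends on the nitrile nitrogen. In terms of bonds, C2-O5 breaks while C2-C3 forms and O5-N1 forms. The hydroxyl hydrogen stays on O5 throughout. The reacting atoms C2, O5, N1 and C3 close a ring of four atoms at the transition state.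

From the structures alone, the forecaster reasoned that a four-centre array of this kind should overlap poorly. It reasoned that the nitrile triple bond would be costly to disturb, and that the new carbon-carbon bond would have to join two carbons that both lack electrons. The forecaster thought that giving up the carbon-oxygen bond of the acid should add further cost, while the new nitrogen-oxygen bond would repay little. A barrier beyond thermal reach was therefore expected. For the geometry, the forecaster pictured a compact saddle point in which the carbon-carbon contact would still be long, and in which the nitrogen-oxygen contact would be somewhat shorter but not yet made.

Now the height of the step. The calculation finds a barrier of 91.4 kcal/mol in electronic energy above the separated molecules at ωB97M-V/def2-TZVP//B3LYP-D3(BJ)/def2-SVP in the gas phase. The blind forecast of 58.0 kcal/mol for the barrier in electronic energy above the separated molecules at ωB97M-V/def2-TZVP//B3LYP-D3(BJ)/def2-SVP in the gas phase came out 33.4 kcal/mol too low.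

The cost can be divided between the two molecules: the electronic distortion energy of partner B at B3LYP-D3(BJ)/def2-SVP in the gas phase, 22.9 kcal/mol, is smaller than that of partner A, 45.6 kcal/mol.

The geometry comes next, and the optimised saddle point has C2-C3 at 1.66 Å and O5-N1 at 1.95 Å and C2-O5 at 1.70 Å at the transition state. For the carbon-carbon contact, the forecast of 2.05 Å for C2-C3 came out 0.39 Å too long. The forecast of 1.90 Å for O5-N1 came out 0.05 Å too short, which counts as a hit.

The second question calls for bond orders; the bond orders are of Wiberg's kind, in the IAO basis and the charges are IAO charges, at B3LYP-D3(BJ)/def2-SVP. On that scale, the bond order of O5-N1 at the transition state, 0.47, is smaller than that of C2-C3, 0.67. Set against the whole change of each bond, C2-C3 stands at 68% of its change in bond order at the transition state, and O5-N1 stands at 44% of its change in bond order.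

The answer: a barrier of 91.4 kcal/mol in electronic energy above the separated molecules at ωB97M-V/def2-TZVP//B3LYP-D3(BJ)/def2-SVP in the gas phase; C2-C3 further along than O5-N1 at the transition state.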